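A: The forecaster could see the structures and which bonds change, and it could see no number from the calculation. The reaction as drawn is `c1(ccc(COc2c[c:6]([cH:2][c:1](C)c2)N2C(c3c(C2=O)cccc3)=O)cc1)F.[CH3:5]>>c1cccc2c1C(N([C:6]1[C@@H:2]([CH3:5])[C:1](C=C(C=1)OCc1ccc(F)cc1)C)C2=O)=O`. The drawing shows an attack of a small carbon radical on a carbon of a six-membered aromatic ring.

B: What changes in the drawing?

A: C2-C5 forms between the ring carbon C2 and the radical carbon C5. C1-C2 and C6-C2 drop to single bonds. C2 carries a hydrogen, and its ring neighbours are C1, with a methyl group, and C6, with the phthalimide nitrogen. The ring carbon opposite C2 bears the benzyl ether oxygen.

B: What did the forecaster make of those groups?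

A: The forecaster reasoned that the unpaired electron would spread over C1, C6 and the oxygen-bearing carbon. It thought all three substituents would favour the product. The forecaster judged that the methyl radical would be weakly nucleophilic, so the imide should help slightly and the ether oxygen should counter that in polar terms.

B: C2 is flanked on both sides. Did that worry it?

A: The forecaster pictured the imide twisted out of the ring plane and the radical coming in from above. It expected the flanking groups to cost only slightly.

B: And the height of the barrier?

A: The forecaster reasoned that the electronic barrier would lie slightly below that of an unsubstituted ring. It argued that joining two separate species into one should add a cost in translational and rotational entropy. The free-energy barrier would then be the electronic barrier plus that cost.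

B: What about the new bond?

A: The forecaster reasoned that an exothermic radical addition should have an early transition state. It expected C2-C5 to be long there, with the ring only slightly puckered at C2.

B: What are the calculated energies based on?

A: Barriers start from the separated molecules, in gas-phase free energy (1 atm, 298 K, low modes after Grimme). Behind both energies and geometries stands OrbMol v2 (a neural network potential).

B: How high is the climb?

A: The computation shows a barrier of 17.2 kcal/mol. The blind guess of 16.5 kcal/mol for the barrier was 0.7 kcal/mol too low. The path was traced from a single initial conformer.

B: And the step as a whole?

A: It comes with a reaction energy of -4.9 kcal/mol, between the separate, relaxed molecules of the two sides.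

B: What do the ring bonds at C2 look like?

A: One of them shows C1-C2 measuring 1.40 Å in the path's first minimum, a C1-C2 distance of 1.42 Å at the saddle point and a C1-C2 distance of 1.51 Å at the product end. The other shows C6-C2 measuring 1.38 Å at the reactant end, a C6-C2 distance of 1.41 Å at the saddle and a C6-C2 distance of 1.50 Å at the product end of the path.

B: Now the new bond.

A: The product has C2-C5 measuring 1.55 Å at the product end, and the computed saddle point has C2-C5 at 2.19 Å at the saddle. The forecast of 2.30 Å for C2-C5 proved 0.11 Å too long. The potential imitates ωB97M-V/def2-TZVPD. One shift fitted to DFT on like steps raised the energy of the separated reactants by four tenths of a kcal/mol.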